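`C[Si:6](C)(C)[C:7](c1cccc(C#N)c1)=[O:9]>>C[Si:6](C)(C)[O:9][C:7]c1cccc(C#N)c1`

`COC[C:7](=[O:9])[Si:6](C)(C)C>>COC[C:7][O:9][Si:6](C)(C)C`

Each of the two reactions drawn here, read from left to right, is a 1,2-shift of silicon from carbon to oxygen in an acylsilane.

Both reactions start from the same core: a silicon atom, Si6, carries three methyl groups and is bonded straight to the carbonyl carbon C7, and C7 is double-bonded to the oxygen O9. The same bonds change in each reaction. A new Si6-O9 bond forms, Si6-C7 breaks, and C7-O9 drops to a single bond. The one group that is changed sits on C7, an atom that loses a bond to silicon, and it stays attached there from start to finish. In the 3-cyanophenyl member, that group is bonded to C7 through a ring carbon. Its ring has six carbons, and the cyano group stands meta to the ring carbon that bears the acyl unit. In the methoxymethyl member, a methylene carbon is bonded to C7, and that methylene carbon carries a methoxy oxygen. Each product is a siloxycarbene: C7 has just two bonds, one to the group and one to O9, and O9 links C7 to Si6, which still carries its three methyl groups.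

A gap is called only where it is larger than 1.0 kcal/mol; the barriers are given at B3LYP-D3(BJ)/def2-SVP, in the gas phase, all of them; each structure is optimised at B3LYP-D3(BJ)/def2-SVP, and the harmonic frequencies are computed on it at the same level; a barrier means, for both members, the height above the reactant at its lowest located minimum; to get the zero-point-corrected energy, the harmonic vibrations' zero-point energy is added to the electronic energy. The 3-cyanophenyl member's barrier stands at 36.2 kcal/mol and the methoxymethyl member's at 39.7 kcal/mol in electronic energy; the gap is 3.5 kcal/mol, and the lower barrier is the 3-cyanophenyl member's. The barriers in the zero-point-corrected energy are 35.1 kcal/mol for the 3-cyanophenyl member and 38.5 kcal/mol for the methoxymethyl member: the two lie 3.4 kcal/mol apart, and the 3-cyanophenyl member has the lower barrier. With the change of the kind of energy the 3-cyanophenyl member's barrier moves by -1.1 kcal/mol and the methoxymethyl member's by -1.2 kcal/mol; the gap between the two, counted as the methoxymethyl member's barrier less the 3-cyanophenyl member's, changes from +3.5 kcal/mol to +3.4 kcal/mol, by 0.1 kcal/mol. Over 98 counted pairs, made of 80 reactions of this class, barriers move by 1.0 kcal/mol in the median, gaps by 0.1 kcal/mol, each taken without its sign; in eight of ten pairs the gap moves by 0.2 kcal/mol at most; of the 60 pairs whose gap is called in electronic energy, the order in the zero-point-corrected energy is the same in 59, the reverse in none and too close to call in 1; this pair is one of those counted. As for a further pair of this class, the gap in the zero-point-corrected energy is estimated as the gap in electronic energy, plus or minus 0.2 kcal/mol in eight cases of ten; against a gap's 0.1 kcal/mol, a barrier's own median move is 1.0 kcal/mol: twice as much or more; none of these numbers says how accurate the harmonic treatment is. This pair's gap moves by 0.1 kcal/mol, within the allowance of 0.2 kcal/mol; and the order stands: the lower barrier is the 3-cyanophenyl member's in electronic energy and in the zero-point-corrected energy.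

How often such an estimate holds was counted on some computed cases of the class; for further cases it may hold less often.

B3LYP-D3(BJ)/def2-SVP puts the electronic barriers too high: on the same geometries ωB97M-V/def2-TZVP gives 29.5 kcal/mol for the 3-cyanophenyl member and 32.1 kcal/mol for the methoxymethyl member.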